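I look at the drawing first: `N#Cc1cccc(/[N:8]=[CH:5]/[CH:1]=[N+:6]=[N-:3])c1>>N#Cc1cccc(-[n:8]2[cH:5][cH:1][n:6][n:3]2)c1`. N8 carries the aryl ring, and that ring has a cyano group meta to N8. N8 is double-bonded to C5. C5 bears one hydrogen and is joined to C1. C1 also bears one hydrogen and is double-bonded to N6. N6 carries the formal plus charge, and N3 at the end of the chain carries the formal minus charge. So the reacting ends are N8 and N3, and only hydrogen sits on the two carbons between them.

The step drawn here, read from left to right, is a ring closure of an alpha-diazoimine to a 1,2,3-triazole.

One bond must form: N8-N3 closes the ring. Nothing is drawn as breaking. The product holds a five-membered ring. The aryl group stays on N8.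

What should this closure cost? The forecaster reasoned that the lone pair on N8 would bond to N3 in the ring plane. It expected the turn about C5-C1 to cost little. It expected a mild repulsion between two electron-rich nitrogens until the new bond begins to form. The forecaster argued that the stabilisation gained in the ring should keep the barrier moderate. It reasoned that the meta cyano group would weaken N8 as a donor and raise the barrier slightly. It judged that N8-N3 should still be well stretched at the saddle point on a path that gives out energy.

Now I go to the saddle point itself. The saddle point has a single imaginary frequency of 162i cm-1. How long is the new bond there? The optimised structure has N8-N3 measuring 2.24 Å at the transition state, with N8-N3 measuring 1.36 Å at the product end of the path. The blind forecast of 2.05 Å for N8-N3 at the transition state was 0.19 Å too short.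

I need a yardstick for progress: by bond order is meant the Wiberg bond order in the IAO basis, by charge the IAO charge, at B3LYP-D3(BJ)/def2-SVP. The new bond shows an N8-N3 bond order of 0.32 at the transition state. N8-N3 has made 22% of its change in bond order. The chain shows a C5-C1 bond order of 1.26, an N8-C5 bond order of 1.62 and an N6-N3 bond order of 2.23. I can now place the saddle point on the path: the transition state is early. As for its course, the path runs in one stage.

Now the height of the climb. What follows is electronic energy at ωB97M-V/def2-TZVP on geometries from B3LYP-D3(BJ)/def2-SVP in the gas phase wherever nothing else is named, with each barrier counted from the minimum at the reactant end of the path. The calculation gives a barrier in electronic energy above the minimum at the reactant end of the path at ωB97M-V/def2-TZVP//B3LYP-D3(BJ)/def2-SVP in the gas phase that comes to 10.0 kcal/mol. The blind forecast of 15.0 kcal/mol for the barrier in electronic energy above the minimum at the reactant end of the path at ωB97M-V/def2-TZVP//B3LYP-D3(BJ)/def2-SVP in the gas phase was 5.0 kcal/mol too high.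

Beyond the saddle point the ring is closed, and the step ends with a reaction energy in electronic energy between the minima at the two ends of the path at ωB97M-V/def2-TZVP//B3LYP-D3(BJ)/def2-SVP in the gas phase that comes to -21.1 kcal/mol.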